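`C[C:6](C)=[S+:1][O-:7].C[C:2]#[CH:8]`

What is fixed before anything is compared? Both reactions take the same alkyne, with C2 bearing its methyl group and C8 its hydrogen, and both bring it to a unit in which C6 is doubly bonded to S1 and S1 carries O7. The methyl member shows the change that both share: `C[C:6](C)=[S+:1][O-:7].C[C:2]#[CH:8]>>C[C:6]1(C)[S:1][O:7][C:2](C)=[CH:8]1`. Two new bonds form, C6-C8 and O7-C2, and they close a ring of five atoms: C6, S1, O7, C2 and C8. C6-S1, drawn double, drops to a single bond, and C2-C8, drawn triple, drops to a double bond.

Then what varies? Only the two groups on C6. In the methyl member they are methyl groups; in the cyanomethyl member each carries a cyano group on its methylene carbon, as in `N#CC[C:6](CC#N)=[S+:1][O-:7]`. C6 is one of the atoms that gains a bond. The varied groups sit directly on a reacting atom, and the alkyne, S1 and O7 carry nothing new.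

Three things cannot be read from the drawing. Does the barrier move between the members at all, and by how much? Does the saddle point of one differ from that of the other? Where does each step end?

For the barrier, the terms come first: what follows is electronic energy at ωB97M-V/def2-TZVP on geometries from B3LYP-D3(BJ)/def2-SVP in the gas phase wherever nothing else is named, with each barrier counted from the separated molecules. In the calculation, from the methyl member to the cyanomethyl member the barrier in electronic energy above the separated molecules at ωB97M-V/def2-TZVP//B3LYP-D3(BJ)/def2-SVP in the gas phase goes down by 3.9 kcal/mol, from 23.6 kcal/mol to 19.7 kcal/mol.

A barrier alone tells nobody what happens at the saddle point. To look there, a measure of bond change is needed: by bond order is meant the Wiberg bond order in the IAO basis, at B3LYP-D3(BJ)/def2-SVP.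

The group stands on C6. The bond to ask about next is C6-C8, the new bond at that atom: how far has it come in each member? Then O7-C2, at the other end of the alkyne: how far has it come? And how evenly do the two move? The two members are about the same in the mean share of their change in bond order that the two forming bonds have made, the share of its change in bond order that C6-C8 has made, the share of its change in bond order that O7-C2 has made and the synchronicity, all at the transition state.

The position on the path is the remaining point to check here. The transition state is early in both members.

Where does each step end? The ring as drawn is the same in both products, `C[C:2]1=[CH:8][C:6](C)(C)[S:1][O:7]1` and `C[C:2]1=[CH:8][C:6](CC#N)(CC#N)[S:1][O:7]1`, and only the groups on C6 tell them apart. Computed, the reaction energy in electronic energy between the separate, relaxed molecules of the two sides at ωB97M-V/def2-TZVP//B3LYP-D3(BJ)/def2-SVP in the gas phase for the methyl member, -48.9 kcal/mol, is higher than that for the cyanomethyl member, -56.5 kcal/mol.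

A sceptic has one check left. Does the difference in barrier depend on the method that gave it? The geometries come from a second method, and it has barriers of its own: the barrier in electronic energy above the separated molecules at B3LYP-D3(BJ)/def2-SVP in the gas phase for the methyl member, 14.2 kcal/mol, is higher than that for the cyanomethyl member, 10.1 kcal/mol.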